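`C/[N:8]=[N+:9](\C)[N-:2]C1CC1.FC(F)[C:3]#[CH:6]>>C[N:8]1[N:9](C)[N:2](C2CC2)[CH:6]=[C:3]1C(F)F`

`C/[N:8]=[N+:9](\C)[N-:2]C1CC1.C[C:3]#[CH:6]>>C[N:8]1[N:9](C)[N:2](C2CC2)[CH:6]=[C:3]1C`

One class holds both reactions shown: taken from left to right as drawn, either one is a 1,3-dipolar cycloaddition of an azimine to an alkyne.

The difluoromethyl member and the methyl member have the same azimine on the left-hand side, a chain of the three nitrogen atoms N8, N9 and N2. N8 bears a methyl group and is doubly bonded to N9; N9 bears a second methyl group and the formal positive charge; N2 bears a cyclopropyl group and the formal negative charge. Beside the azimine stands a terminal alkyne, whose triple bond joins C3 to C6, with a hydrogen atom on C6. The right-hand side of each reaction holds a single neutral molecule with a ring of five atoms, running N8, N9, N2, C6, C3 and closing back on N8. This molecule has two bonds that the left-hand side lacks: N8-C3 forms and N2-C6 forms. N8-N9 drops to a single bond, C3-C6 drops to a double bond, and the formal charges on N9 and N2 are gone. The one group changed is the substituent on C3: a difluoromethyl group in the difluoromethyl member, a methyl group in the methyl member. It sits directly on C3 on each side, an atom whose bonds change: on the alkyne carbon at the left, on the ring carbon bonded to N8 at the right.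

Reactants and products keep their gas-phase structures, and the solvent model is applied to these in a single-point calculation; reaction energies are ranked with their signs, the more negative being the lower, and not ranked at 1.0 kcal/mol or less apart; one definition serves both members: right-hand side less left-hand side, taken between the separate, relaxed molecules of the two sides; the reaction energies compared are electronic ones, from the single level B3LYP-D3(BJ)/def2-SVP. In the gas phase, -60.0 kcal/mol is computed as the reaction energy of the difluoromethyl member, -66.6 kcal/mol as that of the methyl member, so that the methyl member lies 6.6 kcal/mol lower. In a conductor-like polarizable continuum model of acetonitrile the difluoromethyl member shows a reaction energy of -53.9 kcal/mol, the methyl member one of -57.4 kcal/mol: the methyl member is lower in reaction energy by 3.5 kcal/mol. The methyl member's reaction energy less the difluoromethyl member's equals the energy of an exchange on paper, in which the methyl member's reaction runs forwards and the difluoromethyl member's backwards. The shifts from the gas phase to the conductor-like model of acetonitrile are +6.1 kcal/mol (the difluoromethyl member) and +9.2 kcal/mol (the methyl member); the difference reads -6.6 kcal/mol in the gas phase and -3.5 kcal/mol in the conductor-like model of acetonitrile and so changes by 3.1 kcal/mol. For this class the count runs over 570 pairs, which draw on 377 reactions: the median shift of a reaction energy is 6.7 kcal/mol in size, the median change of a difference 1.4 kcal/mol; eight in ten differences change by 3.1 kcal/mol or less; for the 447 pairs that can be ranked in the gas phase, the ranking in the conductor-like model of acetonitrile is the same in 399, reversed in 4 and too close to call in 44; this pair is part of that count. If the pair is a new one of this class, carry the difference in the gas phase over unchanged; eight times out of ten the difference in the conductor-like model of acetonitrile lies within 3.1 kcal/mol of that; in 399 of the 447 ranked pairs the lower member stays the same; for a single reaction energy the median shift is 6.7 kcal/mol, two times the difference's 1.4 kcal/mol or more; what is measured is the change of medium, not the error of the continuum model. The rule, applied to this pair, misses by 3.1 kcal/mol, within the 3.1 kcal/mol allowed; in the gas phase as in the conductor-like model of acetonitrile, the lower reaction energy belongs to the methyl member.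

How often such an estimate holds was counted on some computed cases of the class; for further cases it may hold less often.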